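Case A, `[cH:2]1nc(n2[c:7]([c:6]1-[c:10]1[c:5](ncc[cH:8]1)[CH3:9])[n:1]nc2)NCc1c(F)cc(c2OCCc12)OC`, has a pyridine ring joined through the single bond C10-C6 to the pyrimidine ring of a fused triazole and pyrimidine pair. That pyrimidine also carries, through an amino nitrogen and a methylene group, a benzene ring that bears methoxy and fluorine and is fused to a dihydrofuran ring.

Case B, `CCCC[S@@+]([O-])c1sc2nc(-c3nc(C)cs3)[cH:15][c:18](-[c:20]3[cH:13]nc(C)[n:14]3[CH3:12])[c:11]2c1[NH2:17]`, has an imidazole ring joined through the single bond C20-C18 to the pyridine ring of a fused thiophene and pyridine pair. That pyridine also carries a methylthiazole ring, and the thiophene carries an amino group and a butylsulfinyl group.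

Both energies and geometries were produced by a neural network potential named OrbMol v2. Both axes run from a lone aromatic ring to the pyrimidine or pyridine ring of a fused pair, and each is a single bond between ring carbons. In each the step is the passage of two joined aromatic rings through one plane. The drawings part at the lone ring: case A carries a pyridine, while case B carries an imidazole with nitrogen at two ring positions. In case B an amino group also stands on the thiophene carbon bonded to C11, whereas in case A the triazole nitrogen N1 is bonded to C7.

Take case A first, with geometry before energy. Around C10-C6 of case A, C8 bears a hydrogen, C5 bears a methyl group, C2 bears a hydrogen and C7 belongs to a fused ring. In the flat form of case A C5 lines up with C2, and C8 with C7. The twist about C10-C6 of case A reads 0° at the saddle point, against about 50° at the start and about 50° at the end. The torsion C5-C10-C6-C7 of case A is 180° in the transition structure. Where C5 of case A passes C2, H9···H2 closes to 1.96 Å at the saddle. Where C8 of case A passes C7, the nearest approach is H8···N1 at 2.05 Å. At the start C10-C6 of case A is 1.48 Å, at the transition state 1.49 Å, at the end 1.48 Å.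

Case B is read in the same order, with H17 on the amino nitrogen and H13 on C13. Of the four atoms beside the axis of case B, C13 bears a hydrogen, N14 bears a methyl group, C15 bears a hydrogen and C11 belongs to a fused ring. Going through the plane brings N14 of case B past C15 and C13 past C11. The twist about C20-C18 of case B goes from about 70° at the start to 14° in the transition state and to about 55° at the end. At the saddle point the dihedral angle N14-C20-C18-C11 of case B comes to 161°. Where N14 of case B passes C15, H12···H15 closes to 2.00 Å in the transition state. Where C13 of case B passes C11, the nearest approach is H13···H17 at 1.91 Å. C20-C18 of case B stays at 1.47 Å throughout.

The energies complete the answer. The scale is gas-phase electronic energy, from the starting form. The saddle points give a barrier of 5.3 kcal/mol for case A and a barrier of 14.0 kcal/mol for case B. A single starting conformer stands behind each barrier. The end minus the start of case A comes to 0.3 kcal/mol, and the two count as level. Each molecule has one located transition state here, and more may exist. The step of case B ends 2.0 kcal/mol above its start. The potential was built to copy ωB97M-V/def2-TZVPD. The calculation also gives 12.0 kcal/mol for the reverse step of case B. The barrier of case B is 8.7 kcal/mol higher than that of case A. Case A turns a pyridine past the edge bearing the triazole, and case B turns an imidazole past the edge bearing the amino-substituted thiophene. These are different molecules, so a gap in barrier need not come from the axis alone.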